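Which bonds have to be made and broken can be read from the labelled reaction, `[CH2:5]=[S+:3][O-:2].C[C:8](C)=[CH:9]C(F)(F)F>>C[C:8]1(C)[O:2][S:3][CH2:5][C@@H:9]1C(F)(F)F`: C5-C9 and O2-C8 are the new bonds, and C5-S3 and C9-C8 each drop to a single bond. The step drawn here, read from left to right, is a 1,3-dipolar cycloaddition of a sulfine (a thiocarbonyl oxide) to an alkene.

The sulfine `[CH2:5]=[S+:3][O-:2]` is a chain of three heavy atoms: the methylene carbon C5, the sulfur S3 and the oxygen O2. As drawn, C5 is double-bonded to S3, S3 carries a formal positive charge, and O2, singly bonded to S3, carries a formal negative charge, so the molecule is neutral overall. C5 bears two hydrogens and no other group. The two atoms that take up new bonds are the ends of this chain, C5 and O2, and S3 stands between them.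

The alkene `C[C:8](C)=[CH:9]C(F)(F)F` brings the double bond C9-C8, and its two ends differ as drawn. C8 bears two methyl groups and no hydrogen. C9 bears one hydrogen and a trifluoromethyl group, whose carbon is bonded directly to C9.

The labels pair these ends in one way: C5 joins C9, the carbon with the trifluoromethyl group, and O2 joins C8, the carbon with the two methyl groups. In the product `C[C:8]1(C)[O:2][S:3][CH2:5][C@@H:9]1C(F)(F)F` these links close a ring of five atoms, running C8, O2, S3, C5, C9 and back to C8. The formal charges of the sulfine are gone from the drawing. S3 now has two neighbours, O2 and C5, and S3-O2 is drawn as a single bond on both sides of the reaction. C5 is a methylene group between S3 and C9. C8 carries O2, C9 and the two methyl groups. C9 carries C5, C8, the trifluoromethyl group and its hydrogen, and it is drawn as a stereocentre.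

No bond is drawn as broken: C5 keeps S3, C9 keeps C8, and O2 keeps S3. At the saddle point the reacting atoms form a ring of five atoms, and the shape is exo. The path was followed from that point down to both ends. How far have C5-C9 and O2-C8 come at the saddle point, and where does this step stand among its like?

How far a bond has come means the share that it has made of its change in Wiberg bond order between the path's two ends; energies are electronic, at B3LYP-D3(BJ)/def2-SVP, in the gas phase, counted from the complex of the two partners. 15.7 kcal/mol up to the saddle point, -37.1 kcal/mol from end to end of the path. The saddle point in numbers: C5-C9 2.24 Å (bond order 0.37) and O2-C8 2.26 Å (bond order 0.26). 33%: so far, on the mean, the two forming bonds have come at the saddle point; over 299 steps of the class, computed alike, the median is 37%, and the middle eight tenths run from 33% to 39%: this step lies at the lower edge of that span, within a point of its end. Up to a reaction energy of -30.6 kcal/mol, their median, these steps make up the more downhill half, with saddle points at a median of 36%; the other half at 38%: in this class the bonds have come less far at the saddle points of the more downhill steps; this step is of the more downhill half. Three classes, computed alike and ordered by their median reaction energies, each with that median and, behind it, the median of how far the bonds have come at its saddle points: a 1,3-dipolar cycloaddition of a nitrile sulfide to an alkene, 410 steps: -33.6 kcal/mol, 27%; this step's class, 299 steps: -30.6 kcal/mol, 37%; a 1,3-dipolar cycloaddition of nitrous oxide to an alkene, 71 steps: +0.9 kcal/mol, 42%. Within 4 points of the median of this step's class: there lie eight of ten or more of its steps, and so much a next step of the class has to allow for; less far the more downhill that next step is. The def2-SVP basis is too small for the bonds of oxidised sulfur. On the same geometries the more reliable ωB97M-V/def2-TZVP gives this step a barrier of 22.9 kcal/mol and a reaction energy of -32.5 kcal/mol. At ωB97M-V/def2-TZVP the median reaction energy for this step's class would be about -27 kcal/mol in place of -30.6 kcal/mol. At ωB97M-V/def2-TZVP the median reaction energy for the 1,3-dipolar cycloaddition of a nitrile sulfide to an alkene would be about -44 kcal/mol in place of -33.6 kcal/mol. At ωB97M-V/def2-TZVP the median reaction energy for the 1,3-dipolar cycloaddition of nitrous oxide to an alkene would be about -5 kcal/mol in place of +0.9 kcal/mol, so over half of the steps counted for it are downhill, not uphill.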